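I start with what is drawn. The reactant is `CC[C:8]1=[C:1]([NH2:2])[CH2:7]1`. It holds a ring of three carbons: C1, C7 and C8. C1 carries the amino group, with N2 bonded to it. C8 carries the ethyl group. C7 is the methylene corner. The double bond of the ring lies between C1 and C8.

Now the product, `CC[C:8]([C-:1]=[NH2+:2])=[CH2:7]`. The ring is gone. C7 still hangs on C8, now as a terminal methylene end. C1 still hangs on C8 and on N2. C1 is drawn with a negative formal charge, N2 with a positive one.

I go through the bonds one at a time. C7-C1 breaks, and that opens the ring. C1-C8 drops to a single bond. C7-C8 rises to a double bond. C1-N2 rises to a double bond. No new bond is made between atoms that were apart. The ethyl group and the hydrogens on N2 stay where they are.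

At the saddle point the reacting atoms form a ring of three atoms. The saddle point and the minima on both sides were optimised at B3LYP-D3(BJ)/def2-SVP. Each other level is a single point on those same structures.

My questions are these. How high is the barrier to opening this ring? How much does the number move when the level changes? Does the reaction energy move as well?

I fix the convention before any energy: what follows is electronic energy at B3LYP-D3(BJ)/def2-SVP in the gas phase wherever nothing else is named, with each barrier counted from the minimum at the reactant end of the path.

I take the barrier through the levels in turn, and the barrier in electronic energy above the minimum at the reactant end of the path in the gas phase, always with the saddle point and the minima on both sides as optimised at B3LYP-D3(BJ)/def2-SVP, comes to 34.2 kcal/mol at B3LYP-D3(BJ)/def2-SVP, 34.6 kcal/mol at B3LYP/def2-SVP, 39.1 kcal/mol at M06-2X/def2-TZVP and 37.3 kcal/mol at ωB97M-V/def2-TZVP.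

Next the reaction energies, same order. At the geometry's own level the calculation finds a reaction energy of 3.3 kcal/mol in electronic energy between the minima at the two ends of the path at B3LYP-D3(BJ)/def2-SVP in the gas phase. With the dispersion term left off I get a reaction energy of 4.4 kcal/mol in electronic energy between the minima at the two ends of the path at B3LYP/def2-SVP//B3LYP-D3(BJ)/def2-SVP in the gas phase. The third level returns a reaction energy of 6.6 kcal/mol in electronic energy between the minima at the two ends of the path at M06-2X/def2-TZVP//B3LYP-D3(BJ)/def2-SVP in the gas phase. The fourth level yields a reaction energy of 2.1 kcal/mol in electronic energy between the minima at the two ends of the path at ωB97M-V/def2-TZVP//B3LYP-D3(BJ)/def2-SVP in the gas phase.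

Now the shifts of the barrier against the geometry's own level. I keep the order. To begin, going from B3LYP-D3(BJ)/def2-SVP to B3LYP/def2-SVP//B3LYP-D3(BJ)/def2-SVP, in electronic energy in the gas phase, moves the barrier, counted from the minimum at the reactant end of the path, by 0.4 kcal/mol, which counts as about the same. Then, going from B3LYP-D3(BJ)/def2-SVP to M06-2X/def2-TZVP//B3LYP-D3(BJ)/def2-SVP, in electronic energy in the gas phase, raises the barrier, counted from the minimum at the reactant end of the path, by 4.9 kcal/mol. And at the end of the row, going from B3LYP-D3(BJ)/def2-SVP to ωB97M-V/def2-TZVP//B3LYP-D3(BJ)/def2-SVP, in electronic energy in the gas phase, raises the barrier, counted from the minimum at the reactant end of the path, by 3.1 kcal/mol.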